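Look at what sits around the reacting atoms before you think of any energy. In `C/[N+:4]([CH2-:8])=[CH:9]\C#N` the nitrogen N4 carries a methyl group and a formal positive charge; on one side of it stands the methylene end C8 with the formal negative charge, on the other side C9, which bears a cyano group and one hydrogen. In `CS[C:5]#[C:3]C` the triple bond runs between C5 and C3: C5 holds the methylthio group, C3 a methyl group.

What has to happen to reach `CS[C:5]1=[C:3](C)[C@@H:9](C#N)[N:4](C)[CH2:8]1`? C9-C3 forms and C8-C5 forms, and you can trace the ring atom by atom: C5, C3, C9, N4, C8. The product is a five-membered ring. C3-C5 drops to a double bond, C9-N4 drops to a single bond, and C8-N4 is drawn as a single bond on both sides.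

Now the question of this hour: how high is the barrier of this step, and counted from where? You need a convention before any energy is named, and here it is: unless something else is named, an energy here is an electronic energy at ωB97M-V/def2-TZVP on geometries from B3LYP-D3(BJ)/def2-SVP in the gas phase, and a barrier is counted from the separated molecules.

With that zero, the saddle point stands at a barrier of 0.5 kcal/mol in electronic energy above the separated molecules at ωB97M-V/def2-TZVP//B3LYP-D3(BJ)/def2-SVP in the gas phase.

Is that the only starting point you can choose? The two partners meet in a complex on the way to the saddle point, and from there the climb comes out as a barrier of 7.7 kcal/mol in electronic energy above the complex of the two partners at ωB97M-V/def2-TZVP//B3LYP-D3(BJ)/def2-SVP in the gas phase.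

How far apart do the two zeros lie at the level of the geometries themselves? There, counted from the complex of the two partners the barrier in electronic energy at B3LYP-D3(BJ)/def2-SVP in the gas phase is 9.0 kcal/mol higher than counted from the separated molecules. One caution: in a basis of this size each partner borrows the other's basis functions once the two are close, which lowers the complex and the transition state by a few kcal/mol against the separated molecules (basis-set superposition).

Next, keep every geometry and change the level alone. What does each one give? You find that with the saddle point and the minima on both sides kept as optimised at B3LYP-D3(BJ)/def2-SVP, the barrier in electronic energy above the separated molecules in the gas phase comes to -2.0 kcal/mol at B3LYP-D3(BJ)/def2-SVP, -3.0 kcal/mol at B3LYP-D3(BJ)/6-31G(d), 0.3 kcal/mol at ωB97X-D/def2-SVP, 2.9 kcal/mol at ωB97X-D/def2-TZVP and 0.5 kcal/mol at ωB97M-V/def2-TZVP.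

You can also read these as shifts against the geometry's own level. In the calculation, set against B3LYP-D3(BJ)/def2-SVP, B3LYP-D3(BJ)/6-31G(d)//B3LYP-D3(BJ)/def2-SVP lowers the barrier, counted from the separated molecules, by 1.1 kcal/mol, both in electronic energy in the gas phase. Changing the functional, set against B3LYP-D3(BJ)/def2-SVP, ωB97X-D/def2-SVP//B3LYP-D3(BJ)/def2-SVP raises the barrier, counted from the separated molecules, by 2.3 kcal/mol, both in electronic energy in the gas phase. And in the triple-zeta basis, set against B3LYP-D3(BJ)/def2-SVP, ωB97X-D/def2-TZVP//B3LYP-D3(BJ)/def2-SVP raises the barrier, counted from the separated molecules, by 4.8 kcal/mol, both in electronic energy in the gas phase.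

Last, what does a surrounding medium do to the same saddle point? For toluene, going from the gas phase to the SMD (solvation model based on density) continuum model of toluene at B3LYP-D3(BJ)/def2-SVP, in electronic energy, raises the barrier, counted from the separated molecules, by 2.2 kcal/mol. For acetonitrile, going from the gas phase to the SMD (solvation model based on density) continuum model of acetonitrile at B3LYP-D3(BJ)/def2-SVP, in electronic energy, raises the barrier, counted from the separated molecules, by 3.9 kcal/mol.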